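`C[C:9](=[CH2:8])[C:1](Cl)=[CH2:7].FC(F)[CH:6]=[O:4]`

How does the barrier of this ring closure change when the group on C6 goes from difluoromethyl to oxazol-2-yl?

Let us begin with the drawings, and look at what sits on the reacting atoms. The difluoromethyl member is `C[C:9](=[CH2:8])[C:1](Cl)=[CH2:7].FC(F)[CH:6]=[O:4]>>C[C:9]1=[C:1](Cl)[CH2:7][O:4][C@@H:6](C(F)F)[CH2:8]1`, and the oxazol-2-yl member is `C[C:9](=[CH2:8])[C:1](Cl)=[CH2:7].c1coc([CH:6]=[O:4])n1>>C[C:9]1=[C:1](Cl)[CH2:7][O:4][C@H:6](c2ncco2)[CH2:8]1`. The diene runs from C8 through C9 and C1 to C7. Its inner carbons carry the substituents: a methyl group on C9 and a chlorine on C1. The aldehyde brings C6 and its oxygen O4. Two bonds form, C8-C6 and C7-O4, and the product is a ring of six atoms with O4 in it. C9-C1 rises to a double bond, while C8-C9, C1-C7 and C6-O4 drop to single bonds. The varied group stands directly on C6, an atom that gains a bond, and everything else in the two drawings is identical.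

What might one guess from the structures alone? The forecaster reasoned that the difluoromethyl group would pull density out of the carbonyl and sharpen the electrophilicity of C6. It expected this group to offer no conjugation that would have to be given up. The oxazol-2-yl ring should also withdraw density through its nitrogen. The forecaster argued that its conjugation would stabilise the aldehyde at the start, and that part of this would be lost during the ring closure. The forecaster concluded that the difluoromethyl member would have the lower barrier. The forecaster also guessed a size for the gap between the two barriers.

Before any number, unless the sentence names something else, read every energy as electronic energy at ωB97M-V/def2-TZVP on geometries from B3LYP-D3(BJ)/def2-SVP in the gas phase and every barrier as measured from the separated molecules. The blind forecast that the difluoromethyl member would have the lower barrier holds: the barrier in electronic energy above the separated molecules at ωB97M-V/def2-TZVP//B3LYP-D3(BJ)/def2-SVP in the gas phase for the oxazol-2-yl member, 23.4 kcal/mol, is higher than that for the difluoromethyl member, 19.2 kcal/mol. Turning to the size of that gap, the blind forecast of 3.0 kcal/mol for the gap by which the difluoromethyl member would lie below the other, both barriers taken in electronic energy above the separated molecules at ωB97M-V/def2-TZVP//B3LYP-D3(BJ)/def2-SVP in the gas phase, came out 1.2 kcal/mol too small, which counts as a hit. In the calculation, the barrier in electronic energy above the separated molecules at ωB97M-V/def2-TZVP//B3LYP-D3(BJ)/def2-SVP in the gas phase of the oxazol-2-yl member lies 4.2 kcal/mol above that of the difluoromethyl member.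

Now look at each transition state, which the calculation has as exo for both members, with the reacting atoms forming a ring of six. To follow the bonds, one convention is needed: bond orders are Wiberg bond orders in the IAO basis, at B3LYP-D3(BJ)/def2-SVP. Begin at the atom that carries the varied group. The two members are about the same in the mean share of their change in bond order that the two forming bonds have made and the share of its change in bond order that C8-C6 has made, all at the transition state. Then take the other forming bond, the one that closes on the carbonyl oxygen. The share of its change in bond order that C7-O4 has made at the transition state of the difluoromethyl member, 33%, is smaller than that at the transition state of the oxazol-2-yl member, 42%. How evenly do the two forming bonds travel? The synchronicity at the transition state of the oxazol-2-yl member, 0.99, is larger than that at the transition state of the difluoromethyl member, 0.83.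

And where does each step end? The reaction energy in electronic energy between the separate, relaxed molecules of the two sides at ωB97M-V/def2-TZVP//B3LYP-D3(BJ)/def2-SVP in the gas phase for the difluoromethyl member, -36.0 kcal/mol, is lower than that for the oxazol-2-yl member, -30.5 kcal/mol.

One question remains: how far does the effect on the barrier hang on the level? The barrier in electronic energy above the separated molecules at B3LYP-D3(BJ)/def2-SVP in the gas phase for the difluoromethyl member, 12.2 kcal/mol, is lower than that for the oxazol-2-yl member, 18.2 kcal/mol.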